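I have two barriers for this one step of a vinylthiophene with a peracid: how far apart are they, and what margin do I keep on the next reaction of this class?

Let us begin with the drawing: `c1cc([CH:9]=[CH2:5])cs1.N#Cc1cccc([C:4](=[O:2])[O:8][OH:7])c1>>c1cc([C@H:9]2[CH2:5][O:7]2)cs1.N#Cc1cccc([C:4]([OH:2])=[O:8])c1`.

As drawn, from left to right, this step is an epoxidation of an alkene by a peracid (the Prilezhaev reaction).

Start with the groups on the reacting atoms. The alkene has two carbons, C9 and C5. C9 bears one hydrogen and a thiophene ring. That ring has five atoms, four carbons and one sulfur, and the ring carbon joined to C9 is separated from the sulfur by one further ring carbon. C5 is a methylene end, with two hydrogens and no other group.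

The second molecule is a peracid on a benzene ring. C4 stands directly on that ring, with O2 attached by a double bond and O8 by a single bond. O8 is joined to O7, and O7 bears H7. A cyano group sits on the benzene ring, meta to C4.

Now the bonds. O7 has two bonds in the peracid, to O8 and to H7, and both are lost: O7-O8 breaks and O7-H7 breaks. On the alkene side, C5-O7 forms and C9-O7 forms, while C5-C9 drops to a single bond. H7-O2 forms. At C4, C4-O2 drops to a single bond and O8-C4 rises to a double bond.

New in the products are two things. One is a three-membered ring of C9, C5 and O7, with C9 drawn as a stereocentre that keeps its thiophene ring and its hydrogen. The other is a carboxylic acid at C4, in which O8 is the carbonyl oxygen and O2 bears the former H7. The thiophene ring and the cyano group are drawn the same on both sides.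

In this class two molecules meet at the saddle point; level, geometries and harmonic frequencies: B3LYP-D3(BJ)/def2-SVP; ideal gases, 298.15 K, 1 atm each; barriers count from the separated molecules.

The Gibbs free energy of activation is the electronic barrier plus the changes in zero-point energy and thermal enthalpy, plus the entropy term, which is minus the temperature times the change in entropy.

A correction of +10.8 kcal/mol leads from 9.1 kcal/mol in electronic energy to 19.9 kcal/mol in free energy.

By itself the entropy term is +10.8 kcal/mol: two molecules that moved freely are one unit at the saddle point, and that motion is now vibration.

In the 177 reactions counted for this class the median correction is +10.8 kcal/mol, four in five from +10.2 kcal/mol to +11.8 kcal/mol; here it lies inside that range.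

For a further reaction of the class: its electronic barrier plus 10.8 kcal/mol, margin 1.0 kcal/mol: enough in at least four of five counted reactions.

Here: 19.9 kcal/mol by the sum, 19.9 kcal/mol by the calculation: 0.0 kcal/mol apart, inside the margin.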